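In `[C@@H](O)(c1nccs1)[C:8](c1onc(-c2ccc(cc2)[N+](=O)[O-])n1)=[CH2:3].C[CH:4]C>>O[C@H](c1nccs1)[C:8]([CH2:3][CH:4](C)C)c1onc(-c2ccc(cc2)[N+](=O)[O-])n1`, the alkene carbon C3 is a bare methylene end, whereas C8 carries two substituents: an oxadiazole ring, which itself bears a nitrophenyl group, and a stereogenic carbon with a hydroxyl group and a thiazole ring. The isopropyl radical has its unpaired electron on C4, which bears two methyl groups and one hydrogen. The change drawn is an addition of a carbon radical at the methylene carbon of a vinyl arene. C3-C4 forms, and C3-C8 turns into a single bond; in the product, C8 carries the unpaired electron, flanked by the oxadiazole ring and the hydroxyl-bearing carbon. The drawing leaves several questions open. How close do C3 and C4 stand at the saddle point? Does the C3-C8 distance there lie nearer its value in the reactant or its value in the product? How high is the barrier, and where does the step finish in energy? The alkene of the substrate has C3-C8 measuring 1.33 Å at the reactant end. The optimised transition state has C3-C4 at 2.39 Å in the transition structure, alongside a C3-C8 distance of 1.35 Å at the saddle. The product structure has a C3-C4 distance of 1.55 Å at the path's product end, together with C3-C8 at 1.49 Å at the product end. Turning to the height of the step, barriers count from the two partners' complex, as gas-phase free energy (low modes after Grimme, 1 atm and 298 K). The neural network potential OrbMol v2 yielded the energies and coordinates. The step has a barrier that comes to 3.7 kcal/mol. The calculation places the product at a reaction energy of -25.3 kcal/mol from one end of the path to the other. One conformer and arrangement of the partners was followed, and a lower one may exist. The potential was trained to match ωB97M-V/def2-TZVPD.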